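`FC(F)(F)[C:5]1=[C:7](c2cccnc2)[CH2:2][N:9]=[N:3][CH2:8]1`

The bonds to be broken, C2-N9 and C8-N3, stand in the labelled reaction `FC(F)(F)[C:5]1=[C:7](c2cccnc2)[CH2:2][N:9]=[N:3][CH2:8]1>>FC(F)(F)[C:5]([C:7](c1cccnc1)=[CH2:2])=[CH2:8].[N:9]#[N:3]`. As drawn, from left to right, this step is a retro-Diels-Alder loss of dinitrogen from a 3,6-dihydropyridazine to a diene. The reactant is a six-membered ring of four carbons and two nitrogens: C5 is double-bonded to C7, C7 is joined to the methylene carbon C2, C2 to N9, N9 is double-bonded to N3, N3 is joined to the methylene carbon C8, and C8 is bonded back to C5. C5 carries the trifluoromethyl group. C7 carries a pyridine ring, bound through the ring carbon meta to the pyridine nitrogen. With C2-N9 and C8-N3 gone, the ring is open and two separate molecules stand on the product side. One is dinitrogen, in which N3-N9 rises to a triple bond. The other is an open-chain diene with the carbon sequence C2, C7, C5, C8. C2-C7 rises to a double bond, C5-C8 rises to a double bond, and C5-C7 drops to a single bond. C2 and C8 are the two methylene ends of the diene, and the substituted carbons C7 and C5 stand at its interior positions. The geometries come from B3LYP-D3(BJ)/def2-SVP and stay the same at both levels; each reaction energy is taken between the separate, relaxed molecules of the two sides; electronic energies in the gas phase are used throughout. This step's reaction energy reads -29.7 kcal/mol at B3LYP-D3(BJ)/def2-SVP and -36.1 kcal/mol at ωB97M-V/def2-TZVP, a shift of -6.4 kcal/mol. Among the 345 steps counted for this class, the shift has its median at -5.0 kcal/mol; -6.5 kcal/mol to -3.4 kcal/mol holds eight of ten; this step is among those counted and lies inside that span. For a further step in this class, take 5.0 kcal/mol off its reaction energy at B3LYP-D3(BJ)/def2-SVP to estimate the one at ωB97M-V/def2-TZVP, with a margin of 1.6 kcal/mol (how far the span above reaches from its median); that margin is on the change of level alone. For this step the rule yields -29.7 kcal/mol less 5.0 kcal/mol, that is -34.7 kcal/mol, against -36.1 kcal/mol at ωB97M-V/def2-TZVP; 1.4 kcal/mol apart, inside the margin.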